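Trust nothing that cannot be seen in the drawing, so start there. The step as drawn: `C[N:3]1[C:4](=[O:2])[C:5](=[O:1])[CH:7]=[C:9]1c1ccc(C=O)cc1>>C/[N:3]=[C:9](\c1ccc(C=O)cc1)[CH:7]=[C:5]=[O:1].[C-:4]#[O+:2]`. The reactant holds a five-membered ring of N3, C4, C5, C7 and C9. N3 carries a methyl group and is joined to both C4 and C9. C4 carries O2 as a carbonyl oxygen, and C5, right next to it, carries O1 the same way, so the ring holds two adjacent carbonyl groups. C4 sits between N3 and C5. C7 carries one hydrogen and is doubly bonded to C9. C9 carries a phenyl ring with a formyl group on it, and that formyl group is drawn alike on both sides of the arrow.

As drawn, from left to right, this step is a loss of carbon monoxide from a pyrrole-2,3-dione to an imidoylketene.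

One convention for all that comes: the bond orders are of Wiberg's kind, in the IAO basis and the charges are IAO charges. Two bonds are drawn as breaking, N3-C4 and C4-C5, and both of them end on C4, which departs with O2 as carbon monoxide. What stays behind is an open chain running from N3 through C9 and C7 to C5 and O1, with the methyl group still on N3 and the phenyl ring still on C9. As drawn, N3-C9 rises to a double bond, C5-C7 rises to a double bond, C4-O2 rises to a triple bond and C7-C9 drops to a single bond.

The energies need a convention of their own: unless something else is named, an energy here is an electronic energy at B3LYP-D3(BJ)/def2-SVP in the gas phase, and a barrier is counted from the minimum at the reactant end of the path. Now test the two bonds that have to go. How long are N3-C4 and C4-C5 at a point on the climb, and what bond order does each keep? 26% into the stretch of the path in which the bonds change, the electronic energy at B3LYP-D3(BJ)/def2-SVP in the gas phase stands at 30.7 kcal/mol above the minimum at the reactant end of the path; N3-C4 is 1.67 Å long (bond order 0.77), C4-C5 is 1.94 Å long (0.61).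

Where, on the way to losing C4, does the transition state lie? The transition state lies at 56% of the stretch of the path in which the bonds change, and judged by how far the bond changes have come, the transition state is late. What does it cost to carry C4 up to that saddle point? The calculation finds a barrier in electronic energy above the minimum at the reactant end of the path at B3LYP-D3(BJ)/def2-SVP in the gas phase that comes to 45.0 kcal/mol. Beside it, for the same N3-C4 and C4-C5 cleavage, stands a barrier in electronic energy above the minimum at the reactant end of the path at ωB97M-V/def2-TZVP//B3LYP-D3(BJ)/def2-SVP in the gas phase that comes to 43.0 kcal/mol.

Look again at N3-C4 and C4-C5: how much bond order is left in each further on? 98% into the stretch of the path in which the bonds change, the electronic energy at B3LYP-D3(BJ)/def2-SVP in the gas phase stands at 41.1 kcal/mol above the minimum at the reactant end of the path; N3-C4 is 2.49 Å long (bond order 0.12), C4-C5 is 2.83 Å long (0.03). At 98% of that stretch the path is not yet at its end: the energy there lies 3.6 kcal/mol above the minimum at the product end of the path. The step then carries a reaction energy of 37.5 kcal/mol in electronic energy between the minima at the two ends of the path at B3LYP-D3(BJ)/def2-SVP in the gas phase. With the geometries unchanged, a better level, ωB97M-V/def2-TZVP, gives this step a reaction energy of +28.3 kcal/mol.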